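Bonds to make and break in `C[S:8][O:2][C@@H:7](c1ccc(F)cc1)[C:6]#[CH:9]>>C[S@:8]([CH:9]=[C:6]=[CH:7]c1ccc(F)cc1)=[O:2]`: C9-S8 forms between the sulfur and the alkyne's end carbon, and C7-O2 breaks at the carbon that bears oxygen. The reactant is an open chain with one methyl group on S8. S8 is singly bonded to O2, and O2 is attached to C7, a stereocentre drawn with one hydrogen, a phenyl ring carrying fluorine para to C7, and C6. C6 is triple-bonded to C9, and C9 carries one hydrogen as the alkyne's terminal carbon. The transition state has a ring of five atoms: S8, O2, C7, C6 and C9. In the same step C6-C7 rises to a double bond, O2-S8 rises to a double bond, and C9-C6 goes from triple to double. The product has S8 as a stereocentre bearing O2 through a double bond, the methyl group and C9; C9, C6 and C7 form a chain of two adjacent double bonds, with C7 now bearing its hydrogen and the aryl ring as its only substituents.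

As drawn, this reaction is a [2,3]-sigmatropic rearrangement of a propargylic sulfenate to an allenyl sulfoxide; a card (a summary in numbers, counted over reactions of one class) of that class is counted over 35 such reactions that we have computed ourselves; all of them start from a propargylic methanesulfenate with a group on the alkyne's end carbon or the carbon that bears oxygen, or a propargylic sulfenate with a group on the alkyne's end carbon and a CH2 group on sulfur. A barrier counts from the minimum at the reactant end of the path; all energies are electronic, at ωB97M-V/def2-TZVP//B3LYP-D3(BJ)/def2-SVP in the gas phase. 22.0 kcal/mol is the card's median barrier, and 15.6 kcal/mol to 23.9 kcal/mol holds eight of ten of its barriers. On its own members, one left out at a time, the card's estimate errs by 1.9 kcal/mol on the mean and stays within two kcal/mol for 74% of them. The other members' median gives this reaction 22.0 kcal/mol. 22.3 kcal/mol is the barrier from this reaction's own calculation. This reaction's barrier falls inside the span of eight of ten of the card's barriers. The estimate is 0.3 kcal/mol too low; this miss is smaller than the card's mean error, 1.9 kcal/mol. At the saddle point, C9-S8 measures 2.08 Å to 2.57 Å in eight of ten of the card's reactions, 2.31 Å by the card's estimate and 2.55 Å in the calculation; C7-O2 measures 1.77 Å to 1.97 Å in eight of ten of the card's reactions, 1.92 Å by the card's estimate and 1.94 Å in the calculation.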